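Let us start with what sits on the reacting atoms. On the board we have `CC(C)(C)[N:8]=[N+:4]=[N-:5].CN(C)[CH:7]=[CH2:3]>>CN(C)[C@@H:7]1[N:5]=[N:4][N:8](C(C)(C)C)[CH2:3]1`. N8 carries the tert-butyl group and is bonded to N4, which is bonded to the terminal N5. C7 carries the dimethylamino group, and C3 is the methylene end of the double bond. Two bonds must form: N8-C3 and N5-C7. C3-C7 drops to a single bond, and N8-N4 drops to a single bond. The product ring has five atoms: C3, C7, N5, N4 and N8.

The step drawn here, read from left to right, is a 1,3-dipolar cycloaddition of an azide to an alkene.

Now we try to think as the forecaster did, from the structures alone. The forecaster reasoned that a plain alkene would react with an alkyl azide only reluctantly because its frontier orbital gap would be large. It reasoned that the dimethylamino group would raise the donor level of the alkene and narrow that gap, so the barrier should fall below that of an unactivated alkene. The tert-butyl group on N8 was thought to add some cost. For the overall change, the forecaster reasoned that turning two pi bonds into two new single bonds should be strongly exothermic in electronic energy. It expected the lost conjugation of the amino group to offset this slightly.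

Before we write an energy on the board, we agree on this: unless the sentence names something else, read every energy as electronic energy at ωB97M-V/def2-TZVP on geometries from B3LYP-D3(BJ)/def2-SVP in the gas phase and every barrier as measured from the separated molecules. The calculation gives the saddle point a barrier of 27.5 kcal/mol at ωB97M-V/def2-TZVP//B3LYP-D3(BJ)/def2-SVP in the gas phase, in electronic energy, above the separated molecules. The blind forecast of 15.0 kcal/mol for the barrier in electronic energy above the separated molecules at ωB97M-V/def2-TZVP//B3LYP-D3(BJ)/def2-SVP in the gas phase was 12.5 kcal/mol too low.

We turn to the choice of method. Level after level on the same structures (the saddle point and the minima on both sides, from B3LYP-D3(BJ)/def2-SVP), the barrier in electronic energy above the separated molecules in the gas phase reads 21.0 kcal/mol at B3LYP-D3(BJ)/def2-SVP, 24.2 kcal/mol at PBE0-D3(BJ)/def2-TZVP, 28.9 kcal/mol at ωB97X-D/def2-TZVP and 27.5 kcal/mol at ωB97M-V/def2-TZVP. Now the shifts, one at a time. Set against B3LYP-D3(BJ)/def2-SVP, PBE0-D3(BJ)/def2-TZVP//B3LYP-D3(BJ)/def2-SVP raises the barrier, counted from the separated molecules, by 3.2 kcal/mol; both barriers are in electronic energy in the gas phase. The second shift goes beside it. Set against B3LYP-D3(BJ)/def2-SVP, ωB97X-D/def2-TZVP//B3LYP-D3(BJ)/def2-SVP raises the barrier, counted from the separated molecules, by 7.9 kcal/mol; both barriers are in electronic energy in the gas phase.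

Last comes the place where the step leads. The path closes with a reaction energy of -21.1 kcal/mol at ωB97M-V/def2-TZVP//B3LYP-D3(BJ)/def2-SVP in the gas phase, in electronic energy, between the minima at the two ends of the path. The path also carries a reaction energy of -15.0 kcal/mol at B3LYP-D3(BJ)/def2-SVP in the gas phase, in electronic energy, between the minima at the two ends of the path. The two sides show a reaction energy of -26.0 kcal/mol at ωB97M-V/def2-TZVP//B3LYP-D3(BJ)/def2-SVP in the gas phase, in electronic energy, between the separate, relaxed molecules of the two sides. The blind forecast of -32.0 kcal/mol for the reaction energy in electronic energy between the separate, relaxed molecules of the two sides at ωB97M-V/def2-TZVP//B3LYP-D3(BJ)/def2-SVP in the gas phase was 6.0 kcal/mol too low.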